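`C[C@@H]1[C@@H](C)[C@H:1]2[CH:7]=[CH:6][C@@H:9]1[C:2](=O)[O:4]2>>O=[C:2]=[O:4].C[C@@H]1[C@@H](C)[CH:1]=[CH:7][CH:6]=[CH:9]1`

`C[C@H]1[C@H](C(=O)N(C)C)[C@@H:9]2[C:2](=O)[O:4][C@H:1]1[CH:7]=[CH:6]2>>O=[C:2]=[O:4].C[C@H]1[C@H](C(=O)N(C)C)[CH:9]=[CH:6][CH:7]=[CH:1]1`

The two reactions shown share their class: either one, taken from left to right as drawn, is a retro-Diels-Alder loss of carbon dioxide from the bicyclic adduct of a 2-pyrone and an alkene.

The single change between the two structures lies on one ring carbon: the carbon bonded to C9 carries a methyl group in the methyl member and a dimethylcarbamoyl group in the dimethylcarbamoyl member. On the left-hand side of each reaction stands one molecule, the bicyclic adduct. Its bridgehead atoms C1 and C9 are linked by three bridges: C6 and C7, joined by a double bond; C2 and O4, with C2 also bearing a carbonyl oxygen; and the two substituted ring carbons. On the right-hand side of each reaction stand two molecules: carbon dioxide and a six-membered ring with two carbon-carbon double bonds. The bond changes are the same in both members. C9-C2 breaks, and C1-O4 breaks. O4-C2 rises to a double bond, which gives carbon dioxide its second double bond. In the ring, C9-C6 rises to a double bond, C7-C1 rises to a double bond, and C6-C7 drops to a single bond. The changed group therefore stands next to an atom whose bonds change, on the left-hand side bonded through its ring carbon to C9, and two bonds from C1 at that ring carbon. On the right-hand side it stands on that same ring carbon, which is now a member of the six-membered ring, adjacent to the doubly bonded C9.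

The four numbers rest on the structures optimised at B3LYP-D3(BJ)/def2-SVP, on which the harmonic frequencies are computed at the same level; reaction energies are ranked with their signs, the more negative being the lower, and not ranked at 1.0 kcal/mol or less apart; one definition serves both members: right-hand side less left-hand side, taken between the separate, relaxed molecules of the two sides; only the kind of energy changes; level and medium stay B3LYP-D3(BJ)/def2-SVP and the gas phase; the conditions behind a free energy are an ideal gas at 1 atm for each molecule, and 298.15 K; one molecule ends as two in both reactions: translation and rotation are gained at the cost of vibration, a gain of entropy that the free energy counts and the electronic energy does not.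

In electronic energy the methyl member shows a reaction energy of -2.0 kcal/mol, the dimethylcarbamoyl member one of -2.9 kcal/mol, 0.9 kcal/mol from each other: no lower member is named.

The reaction energies in free energy are -16.7 kcal/mol (the methyl member) and -18.5 kcal/mol (the dimethylcarbamoyl member); the dimethylcarbamoyl member's reaction energy is the lower of the two, by 1.8 kcal/mol.

Subtracting the methyl member's reaction energy from the dimethylcarbamoyl member's gives the energy of a formal exchange: the dimethylcarbamoyl member's reaction forwards, the methyl member's backwards.

On going from electronic energy to free energy the reaction energy of the methyl member shifts by -14.7 kcal/mol, the one of the dimethylcarbamoyl member by -15.6 kcal/mol: the difference goes from -0.9 kcal/mol to -1.8 kcal/mol, a change of 0.9 kcal/mol.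

In this class, where 107 pairs of 109 reactions are counted, the median shift of a reaction energy is 15.3 kcal/mol in size, the median change of a difference 0.3 kcal/mol; eight in ten differences change by 0.8 kcal/mol or less; 50 pairs can be ranked in electronic energy, and in free energy the ranking is unchanged in 47, reversed in none and lost, as too close, in 3; this pair is one of the pairs counted for the class.

If a further pair from the class is to be judged, the difference in free energy can be put equal to the one in electronic energy, a rule that is off by 0.8 kcal/mol or less eight times out of ten; the ranking is kept in 47 of 50 ranked pairs; a difference changes by 0.3 kcal/mol in the median, a reaction energy on its own shifts by 15.3 kcal/mol: at least twice as much; whether the harmonic treatment is right in itself, these counts do not say.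

For this pair the rule is off by 0.9 kcal/mol, a miss outside the 0.8 kcal/mol that covers eight pairs in ten; the call is too close in electronic energy; in free energy the lower reaction energy belongs to the dimethylcarbamoyl member.

How often such an estimate holds was counted on some computed cases of the class; for further cases it may hold less often.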